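The bonds to be made and broken are read off the labelled reaction `COCc1ccc([C:3]2=[CH:4][C:6](=[O:7])[C:1](=[O:9])[O:2]2)cc1>>COCc1ccc([C:3]([CH:4]=[C:6]=[O:7])=[O:2])cc1.[C-:1]#[O+:9]`. The step drawn here, read from left to right, is a loss of carbon monoxide from a furan-2,3-dione to an alpha-oxoketene. Two bonds have to break, O2-C1 and C1-C6, and both of them end at C1. No bond forms between atoms that are apart in the reactant; every other change is one of bond order between atoms that stay connected. The reactant holds a five-membered ring. Going around it, O2 is bonded to C1 and to C3, C1 to C6, C6 to C4, and C4 back to C3 through the one carbon-carbon double bond of the ring. C1 and C6 are neighbouring carbonyl carbons: C1 carries O9 and C6 carries O7, each by a drawn double bond. C4 bears a single hydrogen. C3 bears a benzene ring, and that benzene ring has a methoxymethyl group para to C3. Neither the benzene ring nor the methoxymethyl group has a bond that changes in the step as drawn. C1 has only three neighbours in the reactant, O2, C6 and O9, and the two breaking bonds leave it with O9 alone, as C1-O9 rises to a triple bond in the carbon monoxide. O2 stays on C3, and O2-C3 rises to a double bond. C4-C3 drops to a single bond, and C6-C4 rises to a double bond. The organic product is an open chain, and what is new in it is a ketone at C3 joined through C4 to the ketene unit of C4, C6 and O7. Gas phase, electronic energies, barriers from the reactant at its lowest located minimum; the geometries come from B3LYP-D3(BJ)/def2-SVP. This step's barrier reads 29.6 kcal/mol at M06-2X/def2-TZVP and 28.4 kcal/mol at ωB97M-V/def2-TZVP, a move by -1.2 kcal/mol. Its class, 219 steps computed alike, has a median of -1.0 kcal/mol for that change, with eight of ten from -1.5 kcal/mol to -0.4 kcal/mol: this step lies inside that span. In eight of ten or more of these steps the class's median, added to the barrier at M06-2X/def2-TZVP, gave the barrier at ωB97M-V/def2-TZVP to within 0.6 kcal/mol: on a next step of the class computed alike allow for that much. For this step too the sum came within the allowance: 28.6 kcal/mol, 0.2 kcal/mol from its barrier at ωB97M-V/def2-TZVP.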